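`C[C:1]1=[C:4](F)[CH2:2][N:3]=[N:8][CH2:9]1>>C[C:1]([C:4](F)=[CH2:2])=[CH2:9].[N:3]#[N:8]`

`C[C:1]1=[C:4](c2cccc(Cl)c2)[CH2:2][N:3]=[N:8][CH2:9]1>>C[C:1]([C:4](c1cccc(Cl)c1)=[CH2:2])=[CH2:9].[N:3]#[N:8]`

The two reactions shown share their class: either one, taken from left to right as drawn, is a retro-Diels-Alder loss of dinitrogen from a 3,6-dihydropyridazine to a diene.

The single change between the two structures is the group on C4: a fluorine atom in the fluoro member, a 3-chlorophenyl ring in the 3-chlorophenyl member. The bonds that change are the same in both members. On the left-hand side of each reaction stands one molecule, a six-membered ring holding two adjacent nitrogens. In that ring C1 carries a methyl group and is double-bonded to C4, and N3 is double-bonded to N8. C2 and C9 are methylene carbons: C2 joins C4 to N3, and C9 joins C1 to N8. On the right-hand side stand two molecules, a diene and dinitrogen. C2-N3 and C9-N8 are gone, and the ring is open. C2-C4 rises to a double bond, and so does C1-C9. C4-C1 drops to a single bond. N8-N3 is a triple bond on the right-hand side. The diene is the open chain C2, C4, C1, C9, with methylene ends at C2 and C9. The changed group sits on C4 on both sides, an atom whose own bonds change. It stands next to C2, whose bond to N3 is gone, and C9 lies one atom further off, beyond C1.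

A reaction energy is, for both members, the difference between the separate, relaxed molecules of the two sides, left-hand side subtracted from right-hand side; lower means further towards the negative; at 1.0 kcal/mol or less apart, two reaction energies are too close to call; in the solvent model no structure is relaxed again: reactants and products stand as optimised in the gas phase; neither the kind of energy nor the level changes: each number is an electronic reaction energy at B3LYP-D3(BJ)/def2-SVP.

For the reaction energy in the gas phase the calculation returns -33.4 kcal/mol for the fluoro member and -28.8 kcal/mol for the 3-chlorophenyl member: a difference of 4.6 kcal/mol, and the fluoro member lies lower.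

In a conductor-like polarizable continuum model of acetonitrile, -30.0 kcal/mol is computed as the reaction energy of the fluoro member, -24.9 kcal/mol as that of the 3-chlorophenyl member: the fluoro member is lower in reaction energy by 5.1 kcal/mol.

Subtracting the fluoro member's reaction energy from the 3-chlorophenyl member's gives the energy of a formal exchange: the 3-chlorophenyl member's reaction forwards, the fluoro member's backwards.

Putting the conductor-like model of acetonitrile in place of the gas phase shifts the fluoro member's reaction energy by +3.4 kcal/mol and the 3-chlorophenyl member's by +3.9 kcal/mol; that takes the difference from +4.6 kcal/mol to +5.1 kcal/mol: a change of 0.5 kcal/mol.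

In this class, where 315 pairs of 253 reactions are counted, the median shift of a reaction energy is 3.2 kcal/mol in size, the median change of a difference 0.4 kcal/mol; eight in ten differences change by 0.8 kcal/mol or less; for the 240 pairs that can be ranked in the gas phase, the ranking in the conductor-like model of acetonitrile is the same in 221, reversed in 1 and too close to call in 18; this pair is part of that count.

Given a further pair from this class, take the difference as it stands in the gas phase and use that value in the conductor-like model of acetonitrile: eight pairs out of ten stay within 0.8 kcal/mol; in 221 of the 240 ranked pairs the lower member stays the same; for a single reaction energy the median shift is 3.2 kcal/mol, two times the difference's 0.4 kcal/mol or more; the counts compare one setting with the other and give no verdict on the continuum model.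

The rule, applied to this pair, misses by 0.5 kcal/mol, within the 0.8 kcal/mol allowed; in the gas phase as in the conductor-like model of acetonitrile, the lower reaction energy belongs to the fluoro member.

How often such an estimate holds was counted on some computed cases of the class; for further cases it may hold less often.

With the geometries unchanged, a better level, ωB97M-V/def2-TZVP, gives gas-phase reaction energies of -38.9 kcal/mol for the fluoro member and -34.7 kcal/mol for the 3-chlorophenyl member.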